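`COC(OC)/[CH:3]=[CH:1]/[CH2:5][N:8]=[N+:2]=[N-:6]`

The azide group sits on C5, a methylene carbon next to the alkene carbon C1. The other alkene carbon, C3, carries the carbon with the two methoxy groups. The reaction as drawn is `COC(OC)/[CH:3]=[CH:1]/[CH2:5][N:8]=[N+:2]=[N-:6]>>COC(OC)[C@H:3]([CH:1]=[CH2:5])[N:6]=[N+:2]=[N-:8]`. The step drawn here, read from left to right, is a [3,3]-sigmatropic shift of an allylic azide (Winstein rearrangement).

What has to change? N6, the terminal nitrogen of the azide, ends up on C3, so N6-C3 is a new bond, and N8-C5 breaks. In the same step, C5-C1 rises to a double bond and C1-C3 drops to a single bond. The azide group now stands on C3, and C5 is a terminal methylene.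

How high is the saddle point between these two structures, and what does the word barrier mean for it? Which kind of energy is quoted, and from which starting point is it counted?

Begin with the bare electronic energy. What follows is electronic energy at ωB97M-V/def2-TZVP on geometries from B3LYP-D3(BJ)/def2-SVP in the gas phase wherever nothing else is named, with each barrier counted from the reactant at its lowest located minimum. For this step, the calculation arrives at a 26.9 kcal/mol barrier in electronic energy above the reactant at its lowest located minimum at ωB97M-V/def2-TZVP//B3LYP-D3(BJ)/def2-SVP in the gas phase.

What happens once vibrations enter? Zero-point energy is the vibrational energy that a molecule keeps even in its lowest quantum state. With that term included, the saddle point stands at a 25.8 kcal/mol barrier in electronic energy with zero-point energy above the reactant at its lowest located minimum at ωB97M-V/def2-TZVP//B3LYP-D3(BJ)/def2-SVP in the gas phase. Going from electronic energy to electronic energy with zero-point energy at B3LYP-D3(BJ)/def2-SVP in the gas phase lowers the barrier, counted from the reactant at its lowest located minimum, by 1.1 kcal/mol.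

And the thermal terms? The next kind of energy is enthalpy, and here the step has a 25.4 kcal/mol barrier in enthalpy above the reactant at its lowest located minimum at ωB97M-V/def2-TZVP//B3LYP-D3(BJ)/def2-SVP in the gas phase. Going from electronic energy to enthalpy at B3LYP-D3(BJ)/def2-SVP in the gas phase lowers the barrier, counted from the reactant at its lowest located minimum, by 1.5 kcal/mol.

With the harmonic treatment, the step has a 27.3 kcal/mol barrier in free energy (harmonic, 1 atm) above the reactant at its lowest located minimum at ωB97M-V/def2-TZVP//B3LYP-D3(BJ)/def2-SVP in the gas phase. Going from electronic energy to free energy (harmonic, 1 atm) at B3LYP-D3(BJ)/def2-SVP in the gas phase moves the barrier, counted from the reactant at its lowest located minimum, by 0.4 kcal/mol, which counts as about the same.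

Does the treatment of the low modes move this value? The computed result with that treatment is a 26.7 kcal/mol barrier in free energy (low modes after Grimme, 1 atm) above the reactant at its lowest located minimum at ωB97M-V/def2-TZVP//B3LYP-D3(BJ)/def2-SVP in the gas phase. Going from electronic energy to free energy (low modes after Grimme, 1 atm) at B3LYP-D3(BJ)/def2-SVP in the gas phase moves the barrier, counted from the reactant at its lowest located minimum, by 0.2 kcal/mol, which counts as about the same.

What does the standard state do? In the harmonic treatment, the other standard state gives a 27.3 kcal/mol barrier in free energy (harmonic, 1 M) above the reactant at its lowest located minimum at ωB97M-V/def2-TZVP//B3LYP-D3(BJ)/def2-SVP in the gas phase. With the low modes treated after Grimme, it gives a 26.7 kcal/mol barrier in free energy (low modes after Grimme, 1 M) above the reactant at its lowest located minimum at ωB97M-V/def2-TZVP//B3LYP-D3(BJ)/def2-SVP in the gas phase.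

From where is the count made? One molecule rearranges here, and the barriers so far share one starting point. The minimum at the reactant end of the path is a starting point of its own, and from there the calculation finds a 26.9 kcal/mol barrier in electronic energy above the minimum at the reactant end of the path at ωB97M-V/def2-TZVP//B3LYP-D3(BJ)/def2-SVP in the gas phase.

Where does the step lead? The path has a reaction energy of 1.5 kcal/mol in electronic energy between the minima at the two ends of the path at B3LYP-D3(BJ)/def2-SVP in the gas phase. The step ends with a reaction energy of 1.4 kcal/mol in electronic energy between the minima at the two ends of the path at ωB97M-V/def2-TZVP//B3LYP-D3(BJ)/def2-SVP in the gas phase.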